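Look at the bonds that have to be made and broken in `C[C:9](=[O:2])[N:4](c1ccc(C#N)cc1)[SiH3:3]>>C/[C:9]([O:2][SiH3:3])=[N:4]\c1ccc(C#N)cc1`: Si3-O2 has to form and Si3-N4 has to break. The step drawn here, read from left to right, is a 1,3-shift of a silyl group from nitrogen to oxygen.

Read the left side with me. N4 carries three groups: Si3 with its three hydrogens, the aromatic ring with the cyano group opposite N4, and C9. You will see that C9 holds a methyl group and a double bond to O2. Notice that O2 has C9 as its one neighbour, and that N4 and O2 are bonded to each other in neither structure; C9 stands between them. Count along that chain from N4 through C9 to O2 and you have three atoms, with Si3 on the one end of it.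

Now read the right side. Si3-O2 is the new bond and Si3-N4 is lost. C9-O2 drops to a single bond, and N4-C9 rises to a double bond. The aromatic ring with its cyano group stays on N4, and the methyl group stays on C9. One molecule goes in and one comes out, made of the same atoms.

You need two conventions for what comes next. Barriers are counted from the minimum at the reactant end of the path; unless something else is named they are given in electronic energy, in the gas phase, at B3LYP-D3(BJ)/def2-SVP. Bond orders are Wiberg bond orders in the IAO basis. The path has a single stage.

Keep your eye on Si3 and its distances to O2 and N4. In the calculation, at 25% of the stretch of the path in which the bonds change the electronic energy at B3LYP-D3(BJ)/def2-SVP in the gas phase is 6.9 kcal/mol above the minimum at the reactant end of the path, with Si3-O2 at 2.12 Å (bond order 0.25), Si3-N4 at 1.91 Å (0.65).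

How high is the pass that Si3 has to cross between N4 and O2? The calculation finds a barrier of 11.6 kcal/mol in electronic energy above the minimum at the reactant end of the path at B3LYP-D3(BJ)/def2-SVP in the gas phase. Beside it stands a barrier of 10.2 kcal/mol in electronic energy above the minimum at the reactant end of the path at ωB97M-V/def2-TZVP//B3LYP-D3(BJ)/def2-SVP in the gas phase.

Where does the transition state lie on the way? In the calculation, the transition state comes at 43% of the stretch of the path in which the bonds change.

And counted in bond order, how far along is it? The two forming and breaking bonds have made 52% of their change in bond order at the transition state, on average: by that measure (under 40% early, over 60% late) it is central; where it lies on the way, in per cent of the stretch, is another measure.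

Turn to the other side of the transition state, and look at Si3-O2 and Si3-N4 again: at 98% of the stretch of the path in which the bonds change the electronic energy at B3LYP-D3(BJ)/def2-SVP in the gas phase is 3.2 kcal/mol above the minimum at the reactant end of the path, with Si3-O2 at 1.74 Å (bond order 0.69), Si3-N4 at 2.57 Å (0.11). At 98% of that stretch the path is not yet at its end: the energy there lies 2.1 kcal/mol above the minimum at the product end of the path. For the step as a whole the calculation gives a 1.1 kcal/mol reaction energy in electronic energy between the minima at the two ends of the path at B3LYP-D3(BJ)/def2-SVP in the gas phase.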